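`COC(=O)[C:8]1=[CH:7]C[CH:3]=[CH:1]1.C[N:5]=[O:2]`

At the saddle point the reacting atoms C1, C3, N5, O2, C7 and C8 form a ring of six, and every bond that changes lies in it. The labelled reaction is `COC(=O)[C:8]1=[CH:7]C[CH:3]=[CH:1]1.C[N:5]=[O:2]>>COC(=O)[C:8]1=[CH:1][C@H:3]2C[C@@H:7]1[O:2][N:5]2C`. The diene `COC(=O)[C:8]1=[CH:7]C[CH:3]=[CH:1]1` is a five-membered carbocycle. Its ester group stands on C8, and C8 is joined to C7 and to C1. The partner `C[N:5]=[O:2]` brings a nitrogen-oxygen double bond with a methyl group on N5. Two bonds form: C3-N5 is a new bond, and C7-O2 is a new bond. Within the diene, C3-C1 drops to a single bond and C8-C7 drops to a single bond, while C1-C8 rises to a double bond. In the other partner N5-O2 drops to a single bond. The product `COC(=O)[C:8]1=[CH:1][C@H:3]2C[C@@H:7]1[O:2][N:5]2C` is bicyclic, with the methylene carbon of the former diene as a bridge between C3 and C7. The approach located is the exo one.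

The saddle point and the minima on both sides were optimised at B3LYP-D3(BJ)/def2-SVP in the gas phase; each further level is a single-point evaluation on those structures. How high is the barrier, and how far does the number differ when another level is applied to these structures? As a convention for the energies, barriers are counted from the separated molecules; unless something else is named they are given in electronic energy, in the gas phase, at B3LYP-D3(BJ)/def2-SVP.

The shifts are taken level by level. Set against B3LYP-D3(BJ)/def2-SVP, PBE0-D3(BJ)/def2-TZVP//B3LYP-D3(BJ)/def2-SVP raises the barrier, counted from the separated molecules, by 1.7 kcal/mol, both in electronic energy in the gas phase. Set against B3LYP-D3(BJ)/def2-SVP, M06-2X/6-311+G(d,p)//B3LYP-D3(BJ)/def2-SVP raises the barrier, counted from the separated molecules, by 7.2 kcal/mol, both in electronic energy in the gas phase. The next level is evaluated with two basis sets. Set against B3LYP-D3(BJ)/def2-SVP, ωB97X-D/6-311+G(d,p)//B3LYP-D3(BJ)/def2-SVP raises the barrier, counted from the separated molecules, by 7.2 kcal/mol, both in electronic energy in the gas phase. Set against B3LYP-D3(BJ)/def2-SVP, ωB97X-D/def2-TZVP//B3LYP-D3(BJ)/def2-SVP raises the barrier, counted from the separated molecules, by 9.1 kcal/mol, both in electronic energy in the gas phase.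

The barriers themselves come in the same order. The geometry's own level yields a barrier of 13.5 kcal/mol in electronic energy above the separated molecules at B3LYP-D3(BJ)/def2-SVP in the gas phase. The single points then give a barrier of 15.3 kcal/mol in electronic energy above the separated molecules at PBE0-D3(BJ)/def2-TZVP//B3LYP-D3(BJ)/def2-SVP in the gas phase. Next stands a barrier of 20.7 kcal/mol in electronic energy above the separated molecules at M06-2X/6-311+G(d,p)//B3LYP-D3(BJ)/def2-SVP in the gas phase. With the first of its two basis sets the remaining level has a barrier of 20.7 kcal/mol in electronic energy above the separated molecules at ωB97X-D/6-311+G(d,p)//B3LYP-D3(BJ)/def2-SVP in the gas phase. With the second, the computed value is a barrier of 22.6 kcal/mol in electronic energy above the separated molecules at ωB97X-D/def2-TZVP//B3LYP-D3(BJ)/def2-SVP in the gas phase.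

What does the step release or cost between the separate molecules of the two sides? The optimised structures have a reaction energy in electronic energy between the separate, relaxed molecules of the two sides at B3LYP-D3(BJ)/def2-SVP in the gas phase that comes to -18.8 kcal/mol. The following level in the series has a reaction energy in electronic energy between the separate, relaxed molecules of the two sides at PBE0-D3(BJ)/def2-TZVP//B3LYP-D3(BJ)/def2-SVP in the gas phase that comes to -21.1 kcal/mol. Then comes a reaction energy in electronic energy between the separate, relaxed molecules of the two sides at M06-2X/6-311+G(d,p)//B3LYP-D3(BJ)/def2-SVP in the gas phase that comes to -19.8 kcal/mol. The last two entries are a reaction energy in electronic energy between the separate, relaxed molecules of the two sides at ωB97X-D/6-311+G(d,p)//B3LYP-D3(BJ)/def2-SVP in the gas phase that comes to -17.4 kcal/mol and a reaction energy in electronic energy between the separate, relaxed molecules of the two sides at ωB97X-D/def2-TZVP//B3LYP-D3(BJ)/def2-SVP in the gas phase that comes to -16.3 kcal/mol.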